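`O=[C:8]1[O:9][C:6](=O)C[CH2:1]1`

Three bonds carry the step: C1-C6 forms, while C1-C8 breaks and C6-O9 breaks. The starting molecule `O=[C:8]1[O:9][C:6](=O)C[CH2:1]1` is a cyclic anhydride, a ring of five atoms as drawn, in which O9 bridges the two carbonyl carbons C8 and C6, and the methylene carbon C1 is attached to C8. A second methylene carbon, unlabelled, links C1 to C6 along the other side of the ring. Cutting out C8 and O9, along with the carbonyl oxygen that C8 already bears, releases carbon dioxide, `O=[C:8]=[O:9]`. The drawn single bond C8-O9 rises to a double bond in that fragment. What remains are C1, the unlabelled methylene carbon and C6 with its own carbonyl oxygen. C1 and C6 are each left with an open valence, so joining them closes a ring of three carbons, the ketone `O=[C:6]1C[CH2:1]1`. The whole change reads `O=[C:8]1[O:9][C:6](=O)C[CH2:1]1>>O=[C:6]1C[CH2:1]1.O=[C:8]=[O:9]`. At the saddle point the reacting atoms C1, C8, O9 and C6 form a ring of four atoms. The saddle point and the minima on both sides of it were optimised once, and every other level is a single point on those geometries.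

Several questions are open at this stage. How high is the barrier for expelling carbon dioxide in this way? How does the energy of the product pair stand against that of the anhydride? By how much does each answer differ between the levels applied? An energy convention is needed for this: the level is B3LYP-D3(BJ)/def2-SVP in the gas phase and the energies are given in electronic energy, unless something else is named; a barrier is counted from the minimum at the reactant end of the path. For the geometry's own level the calculation gives a 79.7 kcal/mol barrier in electronic energy above the minimum at the reactant end of the path at B3LYP-D3(BJ)/def2-SVP in the gas phase. Across the step it finds a reaction energy in electronic energy between the minima at the two ends of the path at B3LYP-D3(BJ)/def2-SVP in the gas phase that comes to 36.4 kcal/mol. The levels then come in the order of their names, beginning with the one that keeps the basis set. Here the single points yield an 80.1 kcal/mol barrier in electronic energy above the minimum at the reactant end of the path at B3LYP/def2-SVP//B3LYP-D3(BJ)/def2-SVP in the gas phase, and going from B3LYP-D3(BJ)/def2-SVP to B3LYP/def2-SVP//B3LYP-D3(BJ)/def2-SVP, in electronic energy in the gas phase, moves the barrier, counted from the minimum at the reactant end of the path, by 0.4 kcal/mol, which counts as about the same. The same single points return a reaction energy in electronic energy between the minima at the two ends of the path at B3LYP/def2-SVP//B3LYP-D3(BJ)/def2-SVP in the gas phase that comes to 34.9 kcal/mol. Next come the two levels with the other basis set. One of them gives an 81.5 kcal/mol barrier in electronic energy above the minimum at the reactant end of the path at M06-2X/def2-TZVP//B3LYP-D3(BJ)/def2-SVP in the gas phase, paired with a reaction energy in electronic energy between the minima at the two ends of the path at M06-2X/def2-TZVP//B3LYP-D3(BJ)/def2-SVP in the gas phase that comes to 35.5 kcal/mol. Against the geometry's own level, going from B3LYP-D3(BJ)/def2-SVP to M06-2X/def2-TZVP//B3LYP-D3(BJ)/def2-SVP, in electronic energy in the gas phase, raises the barrier, counted from the minimum at the reactant end of the path, by 1.8 kcal/mol. The remaining level has an 81.4 kcal/mol barrier in electronic energy above the minimum at the reactant end of the path at ωB97M-V/def2-TZVP//B3LYP-D3(BJ)/def2-SVP in the gas phase, and with it a reaction energy in electronic energy between the minima at the two ends of the path at ωB97M-V/def2-TZVP//B3LYP-D3(BJ)/def2-SVP in the gas phase that comes to 37.0 kcal/mol. As for its shift, going from B3LYP-D3(BJ)/def2-SVP to ωB97M-V/def2-TZVP//B3LYP-D3(BJ)/def2-SVP, in electronic energy in the gas phase, raises the barrier, counted from the minimum at the reactant end of the path, by 1.7 kcal/mol.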